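Notes to self on a fork in a ring closure. Both paths start from the same two molecules: the nitrile oxide `C[Si](C)(C)C#[N+][O-]` and chloroethene `C=CCl`. With labels these are `C[Si](C)(C)[C:4]#[N+:1][O-:6]` and `Cl[CH:3]=[CH2:5]`. The trimethylsilyl group stands on C4, N1 sits in the middle, and O6 is the other end of that chain. In the alkene, C3 carries the chlorine and C5 is the methylene end. C4 and O6 each need a new partner, and the alkene has two carbons to offer, so a five-membered ring closes either way. The only thing left open is the pairing.

On the substituted carbon at oxygen path, `C[Si](C)(C)[C:4]#[N+:1][O-:6].Cl[CH:3]=[CH2:5]>>C[Si](C)(C)[C:4]1=[N:1][O:6][C@@H:3](Cl)[CH2:5]1`, the new bonds are C4-C5 and O6-C3. The chlorine-bearing carbon ends up bonded to the ring oxygen in `C[Si](C)(C)C1=NO[C@@H](Cl)C1`. On the substituted carbon at carbon path, `C[Si](C)(C)[C:4]#[N+:1][O-:6].Cl[CH:3]=[CH2:5]>>C[Si](C)(C)[C:4]1=[N:1][O:6][CH2:5][C@@H:3]1Cl`, the new bonds are C4-C3 and O6-C5, and the chlorine-bearing carbon ends up bonded to C4 in `C[Si](C)(C)[C:4]1=[N:1][O:6][CH2:5][C@@H:3]1Cl`. Two bonds form on each path. The alkene bond C5-C3 drops to a single bond in both, and C4-N1 is drawn triple in the nitrile oxide and double in both products.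

Questions to carry along. How long are the forming bonds at each transition state, and how far have they come? How high is each barrier? Does either path come to the lower one? And once the transition states stand side by side, what tells them apart?

At each transition state the reacting atoms form a ring of five atoms. Before reading progress off anything: by bond order is meant the Wiberg bond order in the IAO basis, at B3LYP-D3(BJ)/def2-SVP.

Start with the substituted carbon at oxygen path. Its saddle point has C4-C5 at 2.09 Å and O6-C3 at 2.28 Å at the transition state of the substituted carbon at oxygen path. As for progress, on average the two forming bonds stand at 32% of their change in bond order.

Now the substituted carbon at carbon path, where the optimised structure has C4-C3 at 2.12 Å and O6-C5 at 2.18 Å at the transition state of the substituted carbon at carbon path. Here, on average the two forming bonds stand at 35% of their change in bond order.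

Barriers next. The setting, unless another is named: electronic energy, ωB97M-V/def2-TZVP//B3LYP-D3(BJ)/def2-SVP, the gas phase, with a barrier measured from the separated molecules. For the two heights, the barrier in electronic energy above the separated molecules at ωB97M-V/def2-TZVP//B3LYP-D3(BJ)/def2-SVP in the gas phase on the substituted carbon at oxygen path, 19.9 kcal/mol, and that on the substituted carbon at carbon path, 20.0 kcal/mol, are about the same. Written as a gap, the barrier in electronic energy above the separated molecules at ωB97M-V/def2-TZVP//B3LYP-D3(BJ)/def2-SVP in the gas phase of the substituted carbon at carbon path and that of the substituted carbon at oxygen path lie 0.1 kcal/mol apart, which counts as about the same. The verdict for these notes: the substituted carbon at oxygen path and the substituted carbon at carbon path lie too close to name a winner.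

Now the transition states side by side, one question at a time. How do the two paths compare on the progress of their forming bonds? The mean share of their change in bond order that the two forming bonds have made at the transition state of the substituted carbon at oxygen path, 32%, and that at the transition state of the substituted carbon at carbon path, 35%, are about the same. How evenly do the two forming bonds of each path move? The synchronicity at the transition state of the substituted carbon at oxygen path, 0.77, is smaller than that at the transition state of the substituted carbon at carbon path, 0.92. Where does the saddle point stand along each path? The transition state is early in both paths.

Then the two products, each set against the starting molecules: the reaction energy in electronic energy between the separate, relaxed molecules of the two sides at ωB97M-V/def2-TZVP//B3LYP-D3(BJ)/def2-SVP in the gas phase on the substituted carbon at oxygen path, -37.8 kcal/mol, is lower than that on the substituted carbon at carbon path, -33.8 kcal/mol.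

Last check, for my own reading: what do the barriers look like at the level of the geometries? The barrier in electronic energy above the separated molecules at B3LYP-D3(BJ)/def2-SVP in the gas phase on the substituted carbon at oxygen path, 15.2 kcal/mol, and that on the substituted carbon at carbon path, 14.5 kcal/mol, are about the same.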